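Notes to self on this step.

Start from what is drawn. In `Cl[C:8]#[N+:9][O-:3]` the chlorine sits directly on C8, C8 is triple-bonded to N9, and N9 carries O3; N9 has the formal plus charge, O3 the formal minus charge. In `CC[C:4]#[C:1]C(=O)OC` the triple bond runs between C4 and C1. C4 carries the ethyl group, and C1 carries the methyl ester, attached through its carbonyl carbon. Each end of the alkyne has a different group next to it. The other partner also has two different ends: C8 with its chlorine, and O3 with nothing else on it.

As drawn, from left to right, this step is a 1,3-dipolar cycloaddition of a nitrile oxide to an alkyne.

Reading the labels in `CC[c:4]1[c:8](Cl)[n:9][o:3][c:1]1C(=O)OC`, C8 ends up joined to C4, and O3 ends up joined to C1. Two bonds form, C8-C4 and O3-C1. These two links close a five-membered ring of C4, C8, N9, O3 and C1, with the chlorine still on C8, the ethyl group still on C4 and the ester still on C1. Nothing breaks as drawn. N9-O3, C8-N9 and C4-C1 stay as links of that ring, and C8-N9 and C4-C1 are no longer drawn as triple bonds there.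

What is open? How high is the climb from the complex of the two partners to the saddle point? Where along the stretch of bond change does that saddle point lie? Do the two new bonds change together or one after the other? And what does the whole step come to in energy?

Conventions for these notes come next. Unless something else is named, an energy here is an electronic energy at B3LYP-D3(BJ)/def2-SVP in the gas phase, and a barrier is counted from the complex of the two partners. The bond orders are of Wiberg's kind, in the IAO basis.

The things to watch are two distances, the gap between C8 and C4 and the gap between O3 and C1, each with its bond order beside it. Take a point near the start of the stretch. At 3% of the stretch of the path in which the bonds change the electronic energy at B3LYP-D3(BJ)/def2-SVP in the gas phase is 10.8 kcal/mol above the complex of the two partners, with C8-C4 at 2.50 Å (bond order 0.09), O3-C1 at 2.60 Å (0.06).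

Next comes the top of the climb, and the question of where it sits. The transition state comes at 21% of the stretch of the path in which the bonds change. At that saddle point the calculation has a barrier in electronic energy above the complex of the two partners at B3LYP-D3(BJ)/def2-SVP in the gas phase that comes to 13.2 kcal/mol. Beside it I note a barrier in electronic energy above the complex of the two partners at ωB97M-V/def2-TZVP//B3LYP-D3(BJ)/def2-SVP in the gas phase that comes to 15.4 kcal/mol. Judged by how far the bond changes have come, the transition state is early.

Now the two new bonds side by side. Do they move together or one after the other? Along the path the bonds change in one stage. Each new bond also has its own mark on the stretch, the place where its change stands at the midway, and I keep both marks next to each other. C8-C4 reaches half of its change at 44% of the stretch of the path in which the bonds change, and O3-C1 reaches half of its change at 59% of that stretch.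

Now back to the same two distances and bond orders, this time at a point past the saddle point, with the new ring taking form. At 74% of the stretch of the path in which the bonds change the electronic energy at B3LYP-D3(BJ)/def2-SVP in the gas phase is 27.5 kcal/mol below the complex of the two partners, with C8-C4 at 1.57 Å (bond order 1.01), O3-C1 at 1.85 Å (0.74). At 74% of that stretch the path is not yet at its end: the energy there lies 57.8 kcal/mol above the minimum at the product end of the path. The step as a whole has a -85.3 kcal/mol reaction energy in electronic energy between the minima at the two ends of the path at B3LYP-D3(BJ)/def2-SVP in the gas phase.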